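The step reads `Cn1cc(-c2cc[c:2]([Br:1])cc2)c([N+](=O)[O-])c1.[Cu:4]<-1(<-[n]2ccccc2-c2[n]1cccc2)[N:3]1CCCC1=O>>[Cu:4]<-1([N:3]2C(=O)CCC2)([c:2]2ccc(-c3c(cn(C)c3)[N+](=O)[O-])cc2)(<-[n]2c(cccc2)-c2[n]1cccc2)[Br:1]`. From the methyl group the drawing passes to the nitrogen of a pyrrole ring, which carries a nitro group on one carbon and a benzene ring on the adjacent carbon. C2 of that benzene ring stands para to the pyrrole and bears Br1. The walk ends at Cu4 in the second molecule: the ligands on Cu4 at the start include bipyridine and a deprotonated pyrrolidinone. In the drawing an arrow marks a bond for which the ligand gives both electrons. In the drawing Cu4-C2 and Cu4-Br1 form, and C2-Br1 breaks. The step is the cleavage of an aryl-halogen bond at a neutral copper complex, an oxidative addition. At the start the two molecules lie together as one complex, and the aryl halide is not yet bound to Cu4 at the start, and its approach is part of the climb. The neural network potential OrbMol v2 yielded the energies and coordinates. All three points were computed with paired spins, as a singlet.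

The forecaster had the drawing, the kind of step, the method and a note on the starting form, and no number. The forecaster took Cu4 for an electron-rich monovalent centre, with the bipyridine as a neutral pair of donors and the deprotonated lactam nitrogen N3 as a strong anionic donor that raised the filled metal orbitals and helped push charge into the antibonding orbital of C2-Br1. Against that it weighed the tightly held d shell of copper, which resisted the trivalent state, and it therefore looked for a high barrier and an uphill step. The nitro-bearing pyrrole seemed mildly electron-withdrawing and twisted out of plane, enough to trim the barrier a little without changing the mechanism, a concerted insertion with Cu4 attacking C2 side-on. Stacking and dispersion between the arene and the bipyridine were taken to deepen the starting minimum, and with nothing around the complex to stabilise charge separation at the transition state, both added to the climb. The product was pictured as a trivalent copper species with strong Cu4-C2 and Cu4-Br1 bonds, yet the loss of the strong aryl-bromine bond and a strained metal left it above the start. From the uphill step the forecaster reasoned that the saddle point came late, with Cu4-C2 nearly formed and C2-Br1 clearly stretched.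

OrbMol v2 aims to copy ωB97M-V/def2-TZVPD; a small network taught at that level on similar steps corrected the electronic energies. The electronic energies hold no zero-point energy. The measure is gas-phase electronic energy, from the first minimum. The step climbs over a barrier of 36.5 kcal/mol. Just one starting arrangement and conformer of the partners was followed. The end lies 29.1 kcal/mol above the start, which leaves 7.4 kcal/mol for the reverse step. For the barrier the forecast came to 29.0 kcal/mol, 7.5 kcal/mol too low, and for end minus start the guess came to 13.0 kcal/mol, 16.1 kcal/mol too low.

The geometry follows. C2-Br1 is 1.90 Å in the starting form, 2.28 Å at the top of the barrier and 2.92 Å in the final form. For C2-Br1 at the transition state the forecast stood at 2.20 Å, 0.08 Å too short. Cu4-C2 runs from 2.01 Å at the top of the barrier to 1.89 Å in the final form. For Cu4-C2 in the transition state the guess stood at 1.98 Å, 0.03 Å too short. Cu4-Br1 is 2.35 Å at the top of the barrier and 2.30 Å in the final form, and at the top of the barrier Cu4-N3 is 1.97 Å, in the final form 1.89 Å. The angle C2-Cu4-Br1 goes from 62° at the top of the barrier to 88° in the final form, and at the top of the barrier the angle N3-Cu4-C2 is 97°, in the final form 84°. At the end of this step one nitrogen of the chelating ligand is held only loosely by copper.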